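A: In `CO[C:7]([O:8][C@H:3](c1ccccc1F)[CH:4]=[CH2:1])=[CH2:2]>>CO[C:7](=[O:8])[CH2:2][CH2:1]/[CH:4]=[CH:3]\c1ccccc1F` one bond has to be made, C2-C1, and one has to be broken, O8-C3.

B: Where do those atoms sit in the reactant?

A: C2 is a methylene end, double-bonded to C7. C1 is a methylene end, double-bonded to C4. Follow the chain from C2 through C7, O8, C3 and C4 to C1: its two ends are the atoms that join, and the bond that breaks lies in its middle.

B: What else changes in the drawing?

A: C7-O8 rises to a double bond and C3-C4 rises to a double bond. C2-C7 drops to a single bond and C4-C1 drops to a single bond. The methoxy group stays on C7, now part of an ester group, and the fluorinated benzene ring stays on C3.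

B: What kind of step is that?

A: The step drawn here, read from left to right, is a Claisen-type [3,3]-sigmatropic rearrangement of an allyl vinyl or allyl aryl ether, sulfide or amine.

B: What shape does the saddle point take?

A: The reacting atoms form a ring of six atoms there, in a chair. The saddle point and the minima on both sides were optimised at B3LYP-D3(BJ)/def2-SVP. Every other level here is a single point on those geometries.

B: Then two questions. How high is the barrier, and how far does the number differ from level to level?

A: Here the level is B3LYP-D3(BJ)/def2-SVP in the gas phase, energies are told in electronic energy and a barrier is measured from the reactant at its lowest located minimum, save where something else is named. For this step the calculation gives a barrier of 19.9 kcal/mol in electronic energy above the reactant at its lowest located minimum at B3LYP-D3(BJ)/def2-SVP in the gas phase. The step as a whole comes with a reaction energy that comes to -38.0 kcal/mol in electronic energy between the reactant and the product, each at its lowest located minimum at B3LYP-D3(BJ)/def2-SVP in the gas phase.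

B: Now the levels on the same basis set, one functional after another. What comes out at PBE0-D3(BJ)/def2-SVP?

A: There the climb comes out as a barrier of 23.0 kcal/mol in electronic energy above the reactant at its lowest located minimum at PBE0-D3(BJ)/def2-SVP//B3LYP-D3(BJ)/def2-SVP in the gas phase. For the whole step the same level has a reaction energy that comes to -39.4 kcal/mol in electronic energy between the reactant and the product, each at its lowest located minimum at PBE0-D3(BJ)/def2-SVP//B3LYP-D3(BJ)/def2-SVP in the gas phase. Set against B3LYP-D3(BJ)/def2-SVP, PBE0-D3(BJ)/def2-SVP//B3LYP-D3(BJ)/def2-SVP raises the barrier, counted from the reactant at its lowest located minimum, by 3.1 kcal/mol; both barriers are in electronic energy in the gas phase.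

B: And ωB97X-D/def2-SVP?

A: This level yields a barrier of 26.6 kcal/mol in electronic energy above the reactant at its lowest located minimum at ωB97X-D/def2-SVP//B3LYP-D3(BJ)/def2-SVP in the gas phase. The step as a whole stands at a reaction energy that comes to -39.7 kcal/mol in electronic energy between the reactant and the product, each at its lowest located minimum at ωB97X-D/def2-SVP//B3LYP-D3(BJ)/def2-SVP in the gas phase. Set against B3LYP-D3(BJ)/def2-SVP, ωB97X-D/def2-SVP//B3LYP-D3(BJ)/def2-SVP raises the barrier, counted from the reactant at its lowest located minimum, by 6.7 kcal/mol; both barriers are in electronic energy in the gas phase.

B: That leaves ωB97M-V/def2-TZVP, which has another functional and another basis set. What are its numbers?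

A: Here the computed climb is a barrier of 26.5 kcal/mol in electronic energy above the reactant at its lowest located minimum at ωB97M-V/def2-TZVP//B3LYP-D3(BJ)/def2-SVP in the gas phase. The whole step carries a reaction energy that comes to -37.2 kcal/mol in electronic energy between the reactant and the product, each at its lowest located minimum at ωB97M-V/def2-TZVP//B3LYP-D3(BJ)/def2-SVP in the gas phase. Set against B3LYP-D3(BJ)/def2-SVP, ωB97M-V/def2-TZVP//B3LYP-D3(BJ)/def2-SVP raises the barrier, counted from the reactant at its lowest located minimum, by 6.6 kcal/mol; both barriers are in electronic energy in the gas phase.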